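The first thought on seeing `c1cc(ccc1C#CCn1c(=O)c([CH:11]=[O:8])cc2c1cccc2)OC.C1CC[C@H]([N:10]1[C:9]1=[CH:2]CCCC1)[C:3]([OH:4])=O>>[C:9]1(=[N+:10]2\[C@H]([C:3](=O)[O-:4])CCC2)/CCCC[C@@H:2]1[C@@H:11]([OH:8])c1c(=O)n(c2c(c1)cccc2)CC#Cc1ccc(OC)cc1` goes to the new carbon-carbon bond that joins the two molecules. The step is an addition of a proline enamine to an aldehyde.

In the substrate, C11 is the aldehyde carbon, double-bonded to O8. In the cyclohexanone proline enamine, C2 and C9 share a double bond, N10 stands on C9, and the carboxylic acid carries H4 on O4. Between the two sides, C11-C2 forms, O8-H4 forms and H4-O4 breaks. C9-C2 becomes single, N10-C9 rises to a double bond and C11-O8 falls to a single bond. The drawn product carries a plus charge on N10 and a minus charge on O4.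

The forecaster pictured C2 attacking C11 and the acid handing H4 over to O8. It reasoned that one compact ring of atoms would do both jobs at once. The forecaster thought the acid well placed in the reactants and concluded that little reorganisation would be needed. That should hold the barrier down. The forecaster judged the aldehyde on its electron-poor ring to be more open to attack than a simple aryl aldehyde, which should pull the barrier down slightly. It argued that the substituent beside the formyl group and a loss of conjugation at C11 should push the other way. The forecaster expected C11-C2 to be somewhat longer than a committed bond. The forecaster argued that separating charge in the gas phase would be costly and that the transition state should lie fairly late. It reasoned that the alkoxide at O8 would be strongly basic once formed. H4 should therefore sit nearer O8 than O4 at the transition state.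

A neural network potential named OrbMol v2 provided both geometries and energies. The measure is gas-phase electronic energy, from the partners' complex. For this step the calculation arrives at a barrier that comes to 14.1 kcal/mol, and the blind guess of 11.0 kcal/mol for the barrier was 3.1 kcal/mol too low. The step as a whole comes with a reaction energy of -2.4 kcal/mol between the two end minima. The barrier is counted from one conformer and arrangement of the partners, and a lower one is not ruled out.

Now the geometry. The saddle point shows a C11-C2 separation of 2.00 Å at the transition state. The guess of 2.02 Å for C11-C2 was 0.02 Å too long. The product side has a C11-C2 separation of 1.58 Å in the path's last minimum.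

Bond orders are Wiberg's, computed with GFN2-xTB. On that scale, the saddle point has a bond order of 0.40 for C11-C2 in the transition structure, with a bond order of 1.35 for C9-C2 and a bond order of 1.34 for N10-C9 in the enamine part. The aldehyde oxygen and the acid group show a bond order of 1.45 for C11-O8 and a bond order of 1.24 for O4-C3.

That leaves the hydrogen. In the reactants H4 stands on O4, with H4-O4 measuring 0.98 Å at the path's reactant end. In the product it stands on O8, with O8-H4 measuring 0.99 Å in the path's last minimum. The saddle point has a bond order of 0.66 for H4-O4 at the saddle and a bond order of 0.17 for O8-H4. O8-H4 in the transition structure, 1.45 Å, is longer than H4-O4, 1.04 Å. The guess that H4 would sit nearer O8 than O4 did not hold. The blind forecast of 1.25 Å for O8-H4 in the transition state was 0.20 Å too short. The potential was fitted to ωB97M-V/def2-TZVPD. To agree with DFT on similar steps, the energy of the saddle point was lowered by three tenths of a kcal/mol. The electronic energies include no zero-point energy, while a hydrogen moves in this step.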